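Before any number, what do the drawn structures alone say? The diene `COC(=O)[C:5]1=[CH:3]C[CH:1]=[CH:6]1` is a five-membered carbon ring with two double bonds, C5-C3 and C1-C6, joined through the single bond C6-C5. A methyl ester group sits on C5, next to the reacting end C3. The other reacting end, C1, carries only hydrogen, and one methylene carbon links C1 and C3. The partner `C[N:4]=[O:7]` is a nitrogen-oxygen double bond, N4-O7, with a methyl group on N4.

What has to change to reach `COC(=O)[C:5]1=[CH:6][C@H:1]2C[C@@H:3]1[O:7][N:4]2C`? C1-N4 forms and C3-O7 forms. C1-C6 drops to a single bond, C5-C3 drops to a single bond, N4-O7 drops to a single bond, and C6-C5 rises to a double bond. The oxygen ends up on the carbon beside the ester group, the nitrogen on the remote carbon. At the saddle point the reacting atoms form a ring of six atoms, and the arrangement located is endo.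

How high is that saddle point, and counted from where? A barrier means nothing until its convention is fixed: what follows is electronic energy at B3LYP-D3(BJ)/def2-SVP in the gas phase wherever nothing else is named, with each barrier counted from the separated molecules. The optimisation at the geometry's own level yields a 4.1 kcal/mol barrier in electronic energy above the separated molecules at B3LYP-D3(BJ)/def2-SVP in the gas phase. What lies on the far side? There the same treatment has a reaction energy of -18.8 kcal/mol in electronic energy between the separate, relaxed molecules of the two sides at B3LYP-D3(BJ)/def2-SVP in the gas phase.

One number from one level is a thin basis for belief. What do other levels say when applied as single points to the same optimised structures? Take first B3LYP/6-31G(d): it returns a 10.7 kcal/mol barrier in electronic energy above the separated molecules at B3LYP/6-31G(d)//B3LYP-D3(BJ)/def2-SVP in the gas phase. By how much does that differ from the starting value? Here going from B3LYP-D3(BJ)/def2-SVP to B3LYP/6-31G(d)//B3LYP-D3(BJ)/def2-SVP, in electronic energy in the gas phase, raises the barrier, counted from the separated molecules, by 6.6 kcal/mol. Its reaction side comes out as a reaction energy of -13.4 kcal/mol in electronic energy between the separate, relaxed molecules of the two sides at B3LYP/6-31G(d)//B3LYP-D3(BJ)/def2-SVP in the gas phase.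

Next, what of PBE0-D3(BJ)/def2-TZVP? The single points yield a 6.2 kcal/mol barrier in electronic energy above the separated molecules at PBE0-D3(BJ)/def2-TZVP//B3LYP-D3(BJ)/def2-SVP in the gas phase.

Then come two levels that share a name and differ in basis set, one and then the other. The single points of the first show an 11.1 kcal/mol barrier in electronic energy above the separated molecules at M06-2X/6-311+G(d,p)//B3LYP-D3(BJ)/def2-SVP in the gas phase. Against the geometry's own level, going from B3LYP-D3(BJ)/def2-SVP to M06-2X/6-311+G(d,p)//B3LYP-D3(BJ)/def2-SVP, in electronic energy in the gas phase, raises the barrier, counted from the separated molecules, by 7.1 kcal/mol. With the other basis set the result is a 12.8 kcal/mol barrier in electronic energy above the separated molecules at M06-2X/def2-TZVP//B3LYP-D3(BJ)/def2-SVP in the gas phase, and going from B3LYP-D3(BJ)/def2-SVP to M06-2X/def2-TZVP//B3LYP-D3(BJ)/def2-SVP, in electronic energy in the gas phase, raises the barrier, counted from the separated molecules, by 8.7 kcal/mol.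

One level remains to be asked. It has a 13.2 kcal/mol barrier in electronic energy above the separated molecules at ωB97X-D/def2-TZVP//B3LYP-D3(BJ)/def2-SVP in the gas phase, and going from B3LYP-D3(BJ)/def2-SVP to ωB97X-D/def2-TZVP//B3LYP-D3(BJ)/def2-SVP, in electronic energy in the gas phase, raises the barrier, counted from the separated molecules, by 9.2 kcal/mol.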